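`C[c:6]1[n:10][n:9][cH:3][n:4][n:8]1.FC(F)(F)C(F)(F)[CH:2]=[CH2:1]>>C[C@@:6]12[N:10]=[N:9][C@@H:3]([N:4]=[N:8]1)[CH2:1][C@H:2]2C(F)(F)C(F)(F)F`

`C[c:6]1[n:10][n:9][cH:3][n:4][n:8]1.[CH2:2]=[CH2:1]>>C[C@@:6]12[N:10]=[N:9][C@@H:3]([N:4]=[N:8]1)[CH2:1][CH2:2]2`

The two reactions drawn here belong to one class: read from left to right, each is a Diels-Alder reaction of an azine with an alkene or allene.

The single change between the two structures sits on C2: the pentafluoroethyl member carries a pentafluoroethyl group on that atom, and the hydrogen member carries a hydrogen there. The rest of the drawing is common to both. The azine is a six-membered ring of four nitrogen atoms and two carbon atoms, with a methyl group on C6 and a hydrogen on C3; the nitrogens stand in adjacent pairs, N10 beside N9 and N8 beside N4. The alkene partner is ethene in the hydrogen member; in the pentafluoroethyl member it is a terminal alkene with C1 as its methylene end.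

In both reactions, two bonds form, C6-C2 and C3-C1, joining the two ring carbons of the azine to the two alkene carbons. As drawn, no bond breaks. C2-C1 drops to a single bond. N8-N4 and N10-N9 each rise to a double bond, and C6-N8, C6-N10, N4-C3 and N9-C3 each drop to a single bond. The varied group therefore stands directly on a reacting atom: C2 is one end of the new bond to C6.

Each product is a bicycle with C6 and C3 as bridgeheads, linked by three bridges of two atoms each, two of nitrogen and one of carbon. The methyl group remains on C6.

The zero of both barriers is the separated molecules; no lower barrier is named where the two lie within 1.0 kcal/mol; the geometries come from B3LYP-D3(BJ)/def2-SVP for both levels; all barriers here are electronic energies in the gas phase.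

At B3LYP-D3(BJ)/def2-SVP the barrier is 11.8 kcal/mol for the pentafluoroethyl member and 8.6 kcal/mol for the hydrogen member, a gap of 3.2 kcal/mol with the hydrogen member as the lower.

The barriers at B3LYP-D3(BJ)/def2-TZVP are 17.5 kcal/mol for the pentafluoroethyl member and 11.4 kcal/mol for the hydrogen member; between the two lies a gap of 6.1 kcal/mol, the hydrogen member being the lower.

With the change of level the pentafluoroethyl member's barrier moves by +5.7 kcal/mol and the hydrogen member's by +2.8 kcal/mol; the gap, the hydrogen member's barrier less the pentafluoroethyl member's, goes from -3.2 kcal/mol to -6.1 kcal/mol: a move of 2.9 kcal/mol.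

Across 406 counted pairs of 314 reactions in this class, a gap moves by 0.6 kcal/mol in the median where a barrier moves by 4.3 kcal/mol (sizes alone), and by 1.3 kcal/mol or less in eight pairs of ten; the order that is called at B3LYP-D3(BJ)/def2-SVP, in 254 pairs, stands at B3LYP-D3(BJ)/def2-TZVP in 203, is turned round in none and is too close to call in 51; this pair is one of those counted.

Turning to a further pair of the class, the gap at B3LYP-D3(BJ)/def2-TZVP is estimated as the gap at B3LYP-D3(BJ)/def2-SVP, plus or minus 1.3 kcal/mol in eight cases of ten; a barrier by itself moves by 4.3 kcal/mol in the median, at least twice as far as a gap (0.6 kcal/mol); the 1.3 kcal/mol comes from the spread of the gaps' moves and holds nothing of the error of either level.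

With 2.9 kcal/mol, the move of this pair's gap lies beyond the 1.3 kcal/mol that eight of ten keep; the order of the two holds, with the hydrogen member the lower at B3LYP-D3(BJ)/def2-SVP as at B3LYP-D3(BJ)/def2-TZVP.

How often such an estimate holds was counted on some computed cases of the class; for further cases it may hold less often.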